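Two bonds to track in `[C@H]1(c2c(C)nccc2)C[C@@H](c2cccc3c2ccc(N)n3)Nc2[c:1]([F:3])cnn21.[n-:2]1cccn1>>c1cnc(c([C@@H]2n3nc[c:1](c3N[C@@H](C2)c2c3c(nc(cc3)N)ccc2)-[n:2]2nccc2)c1)C.[F-:3]`: C1-N2 forms and C1-F3 breaks. The step is an attack by an anion at an aromatic carbon that carries a halogen. Reading the drawing: C1 is a carbon of the five-membered ring of the fused system, bonded to two further ring carbons and to F3. N2 is the pyrazolide nitrogen that bears the formal negative charge. In the products N2 is bonded to C1, the pyrazole ring stands on C1 as a substituent, and F3 is a fluoride ion. The negative charge sits on N2 in the reactants and on F3 in the products. Neither the methylpyridine group nor the aminoquinoline group has a bond that changes.

So what is open? How high is the saddle point, and which number do I mean when I write "the barrier"? Does that number move with the kind of energy? Does it move with the zero of the count?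

For everything below, counting starts at the isolated molecules, with gas-phase electronic energy, if nothing else is said. A neural network potential named OrbMol v2 produced both energies and geometries. The bare number is a barrier of 12.8 kcal/mol above the isolated molecules, in electronic energy. The barrier is that of one starting conformer.

Now the kind of energy. The treatment of low modes after Grimme gives each vibration an entropy between that of a harmonic oscillator and that of a free rotor, closer to the rotor the softer the vibration, while zero-point energy and enthalpy stay harmonic. In free energy (298 K and 1 atm, low modes after Grimme), the barrier from the separate molecules stands 12.7 kcal/mol higher than in electronic energy. That leaves a barrier of 25.5 kcal/mol above the separated molecules, in free energy.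

Next, the zero of the count. The two partners also form a minimum together on the reactant side, and a count can begin there as well. The electronic barrier is 30.5 kcal/mol higher from the complex of both partners than from the separate molecules. This puts the step at a barrier of 43.3 kcal/mol above the two partners' complex, in electronic energy. Its free-energy partner is a barrier of 42.5 kcal/mol above the two partners' complex, in free energy.

This reaction has a reaction energy that comes to -6.2 kcal/mol from the first minimum to the last, with the products still together as one complex (a count from the complex of the reactants, not from the isolated molecules), in electronic energy. The potential approximates ωB97M-V/def2-TZVPD. The energy of the saddle point was lowered by three tenths of a kcal/mol, to agree with DFT on steps of this kind.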